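A: On the drawing, `N#C[C:11]1=[C:3](C#N)[C@@:7]2(C3CC3)[CH:9]=[CH:10][C@@H:4]1[CH2:2][CH2:6]2>>N#C[c:11]1[c:3](C#N)[c:7](C2CC2)[cH:9][cH:10][cH:4]1.[CH2:2]=[CH2:6]`, the bridgehead C7 carries a cyclopropyl group and the bridgehead C4 a hydrogen. C3, bonded to C7, and C11, bonded to C4, each carry a cyano group, and a double bond joins C3 and C11. C9 and C10 share the other double bond. The methylene carbons C2 and C6 link the two bridgeheads.

B: Which bonds have to change?

A: C7-C6 and C4-C2 break, and C2-C6 rises to a double bond.

A: The step drawn here, read from left to right, is a retro-Diels-Alder loss of an alkene from a bicyclooctadiene to an arene.

B: What would one expect from the structures alone?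

A: The forecaster reasoned that the gain from forming the arene would outweigh the two single bonds given up. It expected a clearly downhill step in electronic energy. The forecaster reasoned that both bonds would have to stretch a long way before that gain was felt. It expected that stretching to set the height of the barrier. The forecaster reasoned that the cyano groups would lower that barrier slightly.

B: On what footing do we count the energies?

A: Unless something else is named, an energy here is an electronic energy at ωB97M-V/def2-TZVP on geometries from B3LYP-D3(BJ)/def2-SVP in the gas phase, and a barrier is counted from the reactant at its lowest located minimum. For this saddle point the calculation gives a barrier of 34.7 kcal/mol in electronic energy above the reactant at its lowest located minimum at ωB97M-V/def2-TZVP//B3LYP-D3(BJ)/def2-SVP in the gas phase. The blind forecast of 39.0 kcal/mol for the barrier in electronic energy above the reactant at its lowest located minimum at ωB97M-V/def2-TZVP//B3LYP-D3(BJ)/def2-SVP in the gas phase came out 4.3 kcal/mol too high.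

B: And from the minimum at the reactant end of the path?

A: That count yields a barrier of 34.7 kcal/mol in electronic energy above the minimum at the reactant end of the path at ωB97M-V/def2-TZVP//B3LYP-D3(BJ)/def2-SVP in the gas phase.

B: What do the other levels give?

A: On the geometries optimised at B3LYP-D3(BJ)/def2-SVP, the saddle point's and those of the minima on both sides, the barrier in electronic energy above the reactant at its lowest located minimum in the gas phase comes to 28.2 kcal/mol at B3LYP-D3(BJ)/def2-SVP, 33.6 kcal/mol at M06-2X/6-31G(d), 32.1 kcal/mol at PBE0-D3(BJ)/def2-TZVP, 34.9 kcal/mol at ωB97X-D/def2-TZVP and 34.7 kcal/mol at ωB97M-V/def2-TZVP.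

B: How does each compare with the level of the geometries?

A: To begin with, set against B3LYP-D3(BJ)/def2-SVP, M06-2X/6-31G(d)//B3LYP-D3(BJ)/def2-SVP raises the barrier, counted from the reactant at its lowest located minimum, by 5.4 kcal/mol, both in electronic energy in the gas phase. Next, set against B3LYP-D3(BJ)/def2-SVP, PBE0-D3(BJ)/def2-TZVP//B3LYP-D3(BJ)/def2-SVP raises the barrier, counted from the reactant at its lowest located minimum, by 3.9 kcal/mol, both in electronic energy in the gas phase. Finally, set against B3LYP-D3(BJ)/def2-SVP, ωB97X-D/def2-TZVP//B3LYP-D3(BJ)/def2-SVP raises the barrier, counted from the reactant at its lowest located minimum, by 6.7 kcal/mol, both in electronic energy in the gas phase.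

B: What happens once a continuum surrounds the molecule?

A: With one treatment, going from the gas phase to a conductor-like polarizable continuum model of acetonitrile at B3LYP-D3(BJ)/def2-SVP, in electronic energy, lowers the barrier, counted from the reactant at its lowest located minimum, by 1.1 kcal/mol. With the other, going from the gas phase to the SMD (solvation model based on density) continuum model of acetonitrile at B3LYP-D3(BJ)/def2-SVP, in electronic energy, moves the barrier, counted from the reactant at its lowest located minimum, by 0.5 kcal/mol, which counts as about the same. For the second solvent, going from the gas phase to a conductor-like polarizable continuum model of toluene at B3LYP-D3(BJ)/def2-SVP, in electronic energy, moves the barrier, counted from the reactant at its lowest located minimum, by 0.5 kcal/mol, which counts as about the same. Its companion model follows, and going from the gas phase to the SMD (solvation model based on density) continuum model of toluene at B3LYP-D3(BJ)/def2-SVP, in electronic energy, moves the barrier, counted from the reactant at its lowest located minimum, by 0.1 kcal/mol, which counts as about the same.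

B: Where does the step lead?

A: The path shows a reaction energy in electronic energy between the minima at the two ends of the path at ωB97M-V/def2-TZVP//B3LYP-D3(BJ)/def2-SVP in the gas phase that comes to 0.4 kcal/mol. The path also shows a reaction energy in electronic energy between the minima at the two ends of the path at B3LYP-D3(BJ)/def2-SVP in the gas phase that comes to -4.3 kcal/mol. The step has a reaction energy in electronic energy between the separate, relaxed molecules of the two sides at ωB97M-V/def2-TZVP//B3LYP-D3(BJ)/def2-SVP in the gas phase that comes to 3.9 kcal/mol. The blind forecast of -14.0 kcal/mol for the reaction energy in electronic energy between the separate, relaxed molecules of the two sides at ωB97M-V/def2-TZVP//B3LYP-D3(BJ)/def2-SVP in the gas phase came out 17.9 kcal/mol too low.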